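`C[C:8]([CH3:2])=[C:9](C)[N-:4][N+:7]#[C:6]C(F)F`

How high is the climb for carrying H2 from C2 over to C6 in this nitrile imine?

The step as drawn: `C[C:8]([CH3:2])=[C:9](C)[N-:4][N+:7]#[C:6]C(F)F>>C[C:8](=[CH2:2])/[C:9](C)=[N:4]\[N:7]=[CH:6]\C(F)F`.

The step drawn here, read from left to right, is a [1,6] shift of hydrogen from a methyl group, cis to the dipole on the far carbon of the vinyl group, to the nitrile carbon of an N-vinyl nitrile imine, giving an azine. This shift is one of two rival steps of this nitrile imine, and this calculation does not show it to beat the other, ring closure to a 4H-pyrazole.

Reading the left side: C8 carries C2, the methyl carbon that holds H2, plus a second methyl group, and C8 is double-bonded to C9. C9 carries a methyl group and N4. N4 has the formal negative charge, N7 has the formal positive charge, and N7 is triple-bonded to C6, which bears the difluoromethyl group. One bond forms, H2-C6, and one breaks, H2-C2. The rest of the chain has to be redrawn as well: C2-C8 rises to a double bond, C8-C9 drops to a single bond, C9-N4 rises to a double bond, and the triple bond N7-C6 ends up double. Open points for me: is there an intermediate on the way, how far has each bond to H2 come at the transition state, and what has the chain between C2 and C6 done by then?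

Start with the geometry. The reactant has H2-C2 at 1.11 Å at the reactant end of the path. The optimised saddle point has H2-C6 at 1.41 Å and H2-C2 at 1.31 Å at the transition state.

Now for progress. By bond order is meant the Wiberg bond order in the IAO basis, by charge the IAO charge, at B3LYP-D3(BJ)/def2-SVP. H2-C6 has covered 43% of the way to its product bond order at the transition state, and H2-C2 has covered 44% of the way to its product bond order. At the transition state, H2-C2 and H2-C6 are about equally far along. This is a central transition state, and the path has a single stage.

And the chain? The saddle point shows a bond order of 1.26 for C2-C8 at the transition state, a bond order of 1.46 for C8-C9 and a bond order of 1.29 for C9-N4. Next in the chain come a bond order of 1.39 for N4-N7 and a bond order of 1.94 for N7-C6.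

Does H2 change its charge on the way across? It starts with a charge of 0.14 e on H2 at the reactant end of the path and has a charge of 0.13 e on H2 at the transition state.

Now the energy. Unless something else is named, an energy here is an electronic energy with zero-point energy at ωB97M-V/def2-TZVP on geometries from B3LYP-D3(BJ)/def2-SVP in the gas phase and a barrier is counted from the minimum at the reactant end of the path. For this shift the calculation gives a barrier of 19.0 kcal/mol at ωB97M-V/def2-TZVP//B3LYP-D3(BJ)/def2-SVP in the gas phase, in electronic energy with zero-point energy, above the minimum at the reactant end of the path. Where does the step end? The azine lies at the far end, with a -31.4 kcal/mol reaction energy at ωB97M-V/def2-TZVP//B3LYP-D3(BJ)/def2-SVP in the gas phase, in electronic energy with zero-point energy, between the minima at the two ends of the path.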